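`Fc1ccc([NH2+:3][BH3-:1])cc1.O=[C:4]=[O:8]`

Four groups stand on the nitrogen N3 of the left-hand reactant: an aryl ring that carries fluorine para to the nitrogen, the boron B1, the named hydrogen H3 and one further hydrogen. N3 bears the formal positive charge. B1 bears the formal negative charge and three hydrogens, one of them named H1. The other reactant is carbon dioxide, whose carbon C4 is double-bonded to two oxygens, one of them labelled O8. The reaction as drawn is `Fc1ccc([NH2+:3][BH3-:1])cc1.O=[C:4]=[O:8]>>Fc1ccc([NH:3][BH2:1])cc1.O=[CH:4][OH:8]`. Reading across the arrow, the thing to follow is where each named hydrogen ends. H1 stands on B1 on the left and on C4 on the right, and H3 stands on N3 on the left and on O8 on the right. So B1-H1 breaks, H3-N3 breaks, H1-C4 forms and H3-O8 forms, all in the same step. The two hydrogens leave neighbouring atoms and arrive at neighbouring atoms. At the carbon, C4-O8 drops to a single bond, while the other oxygen stays double-bonded to C4, and the product on that side is formic acid. On the boron side, N3 keeps the aryl ring, B1 and one hydrogen, and B1 keeps two hydrogens. The drawn product bears neither formal charge, and B1-N3 is drawn as a single bond on both sides of the arrow. The fluorine and the ring carbons keep all their bonds. The question for the calculation is how high the saddle point of this step stands.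

No structure was relaxed in a solvent: each number there rests on single points at the gas-phase geometries and is set against the gas phase; energies are electronic, at B3LYP-D3(BJ)/def2-SVP, the barrier counted from the complex of the two partners; 0.5 kcal/mol or less counts as about the same. The calculation finds a barrier of 21.6 kcal/mol in the gas phase. In the conductor-like model acetonitrile raises the barrier by 1.3 kcal/mol and toluene raises it by 0.7 kcal/mol. In SMD acetonitrile raises the barrier by 1.8 kcal/mol and toluene raises it by 0.2 kcal/mol: the second counts as about the same as in the gas phase. The conductor-like model and SMD lie within 0.5 kcal/mol of each other in the barrier, for each solvent. The charges are IAO charges. The named atoms are B1, H1, N3 and H3 of the boron-nitrogen reactant and C4 and O8 of carbon dioxide; at them B1-H1 and H3-N3 break, H1-C4 and H3-O8 form, and C4-O8 drops to a single bond. At the transition state the named atoms bear 0.25 e less charge, signs aside, than at the reactant end of the path. Of every 100 steps computed alike whose named atoms bear over 0.10 e less charge, signs aside, at the transition state, acetonitrile in the conductor-like model lowers the barrier in 31, leaves it about the same in 35 and raises it in 34: this step is one of the 34 with the higher barrier; in SMD acetonitrile raises this step's barrier.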